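`C[S@:7]([CH2:3][C:6](C(F)(F)F)=[CH2:1])=[O:2]`

The bond to be made is C1-O2 and the bond to be broken is C3-S7, in the step drawn as `C[S@:7]([CH2:3][C:6](C(F)(F)F)=[CH2:1])=[O:2]>>C[S:7][O:2][CH2:1][C:6](C(F)(F)F)=[CH2:3]`. As drawn, from left to right, this step is a [2,3]-sigmatropic rearrangement of an allylic sulfoxide or selenoxide (the Mislow-Evans type). On the left stands the allylic sulfoxide `[CH2:1]=[C:6]([CH2:3][S@@:7](C)=[O:2])C(F)(F)F`. Its sulfur, S7, carries a methyl group, the doubly bonded oxygen O2 and the methylene carbon C3. C3 is joined to C6, the inner carbon of a carbon-carbon double bond whose outer end is the methylene carbon C1. S7 is a stereocentre here, drawn with a defined configuration. On the right stands the neutral open-chain molecule `[CH2:3]=[C:6]([CH2:1][O:2][S:7]C)C(F)(F)F`, in which S7 has just two partners, the methyl group and O2, and the drawing gives it no configuration. O2 links S7 to C1 through two single bonds. S7-O2 drops to a single bond, C1-C6 drops to a single bond, and C6-C3 rises to a double bond, with C3 now the methylene end of the alkene. At the transition state, the reacting atoms C1, C6, C3, S7 and O2 form a ring of five atoms. The trifluoromethyl group sits on C6, the middle carbon of this three-carbon unit, while C1 and C3 each carry two hydrogens. By reaction energy is meant the difference between the reactant and the product, each at its lowest located minimum; electronic energies in the gas phase are used throughout; one set of geometries, optimised at B3LYP-D3(BJ)/def2-SVP, serves both levels. This step's reaction energy reads -8.2 kcal/mol at B3LYP-D3(BJ)/def2-SVP and 4.3 kcal/mol at B3LYP-D3(BJ)/def2-TZVP; the shift is +12.5 kcal/mol; the two levels give the reaction energy opposite signs. Over 139 counted steps of this class, the same change of level shifts the reaction energy by +11.6 kcal/mol in the median, by +6.5 kcal/mol to +13.0 kcal/mol in eight of ten; this step, one of those counted, lies inside that span. With a further step of this class in hand, the class's rule gives that step's reaction energy at B3LYP-D3(BJ)/def2-TZVP as the one at B3LYP-D3(BJ)/def2-SVP plus 11.6 kcal/mol, give or take 5.1 kcal/mol, that span's farthest reach from its median; such a margin covers the move from one level to the other and says nothing of the error left at the second. This step by the rule: -8.2 kcal/mol plus 11.6 kcal/mol comes to 3.4 kcal/mol; the value computed at B3LYP-D3(BJ)/def2-TZVP is 4.3 kcal/mol, 0.9 kcal/mol away, inside the margin.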